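What could be seen before any number existed, and what could not? The forecaster had the two drawn structures, `C[c:5]1o[c:7](=O)[o:6][cH:2]1` and `C[C@:5]1([CH:2]=[O:6])O[C:7]1=O`, and the list of bonds that change. It had no geometry of the saddle point and no energy.

The drawings themselves say this. The reactant is a five-membered ring in which C7, the carbon that carries the outer oxygen, sits between two ring oxygens, one of them O6. C5 bears the methyl group and is joined to C2, and C2 is joined to O6. In the product C7-C5 is a new bond and C7-O6 is lost. C7, C5 and the other ring oxygen then make a three-membered ring, and C2 with O6 stands outside it as an aldehyde group on C5. The reacting atoms C7, O6, C2 and C5 form a ring of four atoms at the transition state.

What has to be known to guess a barrier from that? The forecaster reasoned that a flat, conjugated five-membered ring was being traded for a three-membered lactone. It thought that the methyl group on C5 and the growing aldehyde would help only marginally. The forecaster concluded that the step should run strongly upward in energy, and it expected a very high barrier of the kind that goes with forced ring contractions of small heterocycles.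

And the look of the saddle point? The forecaster argued that a product lying high above the reactant should lend its shape to the transition state, so it expected a late one. The new bond from C7 to C5 was expected to be on its way yet still longer than a finished single bond. The bond from C7 to O6 was expected to look more broken than intact, stretched beyond its starting length.

Now the geometry. Where do the two bonds begin and end? The calculation gives C7-O6 measuring 1.37 Å at the reactant end of the path, and it gives C7-C5 measuring 1.47 Å at the product end of the path. Between these ends, the saddle point shows 1.93 Å for C7-C5 and 2.16 Å for C7-O6 at the transition state.

Lengths alone do not say how far a bond has changed. For that a convention is needed: the bond orders are of Wiberg's kind, in the IAO basis and the charges are IAO charges, at B3LYP-D3(BJ)/def2-SVP. By that count the calculation gives a C7-C5 bond order of 0.28 at the transition state and a C7-O6 bond order of 0.21. Turned into progress, C7-C5 stands at 31% of its change in bond order, while C7-O6 stands at 81% of its change in bond order. On the sequence, along the path C7-C5 lags behind C7-O6, and the path runs in one stage. What of the two bonds that stay in place? The calculation finds a C2-O6 bond order of 1.54 at the transition state and a C5-C2 bond order of 1.32.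

Where does the charge go while C7 changes partner? On the departing oxygen the calculation puts a charge of -0.29 e on O6 at the reactant end of the path and a charge of -0.46 e on O6 at the transition state. On the receiving carbon it puts a charge of 0.16 e on C5 at the reactant end of the path and a charge of -0.02 e on C5 at the transition state.

Only now the energies, and their convention comes with them: energies are given in electronic energy at ωB97M-V/def2-TZVP//B3LYP-D3(BJ)/def2-SVP in the gas phase, unless something else is named, and a barrier is counted from the minimum at the reactant end of the path. The calculation gives a barrier of 68.0 kcal/mol in electronic energy above the minimum at the reactant end of the path at ωB97M-V/def2-TZVP//B3LYP-D3(BJ)/def2-SVP in the gas phase. For the whole step it gives a reaction energy of 34.1 kcal/mol in electronic energy between the minima at the two ends of the path at ωB97M-V/def2-TZVP//B3LYP-D3(BJ)/def2-SVP in the gas phase.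

That leaves the four guesses, one by one. On the height of the climb, the blind forecast of 62.0 kcal/mol for the barrier in electronic energy above the minimum at the reactant end of the path at ωB97M-V/def2-TZVP//B3LYP-D3(BJ)/def2-SVP in the gas phase came out 6.0 kcal/mol too low. On the new bond, the blind forecast of 1.85 Å for C7-C5 at the transition state came out 0.08 Å too short, which counts as a hit. On the breaking bond, the forecast of 1.90 Å for C7-O6 came out 0.26 Å too short. How far along the path does the saddle point stand? By the calculation, the two forming and breaking bonds have made 56% of their change in bond order on average. On its position, the blind forecast that the transition state would be late does not hold: this is a central transition state.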